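What barrier does the step `CC[CH:9]=[C:7]=O.CCC=[C:8]=[O:2]>>CC/C=[C:8]1/[C@H:9](CC)[C:7](=O)[O:2]1` have in each of two kinds of calculation on one set of geometries, where does it stand among the steps of its class, and what is to be allowed for on a next step of that class?

An ethyl group and one hydrogen sit on C9, next to the central ketene carbon C7, which also has a double bond to an unlabelled oxygen. In the partner, which is the same molecule, the central ketene carbon is C8, with a double bond to O2; next to C8 stands an unlabelled carbon that again bears an ethyl group and one hydrogen. As drawn, from left to right, this step is a [2+2] cycloaddition of two ketenes to a 4-alkylidene beta-lactone (the diketene type).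

Two bonds form, and each joins one molecule to the other. The new C9-C8 bond links the ethyl-bearing end of one ketene to the central carbon of its partner. The new C7-O2 bond links the central carbon of that same ketene to the partner's oxygen. C9-C7 drops to a single bond, and C8-O2 drops to a single bond. Two double bonds stay as they were: the one from C7 to its unlabelled oxygen, and the one from C8 to the unlabelled carbon with the ethyl group.

The product has a new four-membered ring of C8, C9, C7 and O2. O2 is now the ring oxygen, C7 is a ring carbonyl carbon, C9 is a stereocentre with its ethyl group and hydrogen, and C8 carries the double bond outside the ring, drawn with a defined geometry.

Electronic energies in the gas phase, barriers from the separated molecules; both levels on geometries from B3LYP-D3(BJ)/def2-SVP.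

18.8 kcal/mol at M06-2X/def2-TZVP, 17.9 kcal/mol at ωB97M-V/def2-TZVP: this step's barrier moves by -0.9 kcal/mol between the two.

The class's own record, 266 steps computed alike: a median move of -0.9 kcal/mol, eight of ten from -1.8 kcal/mol to -0.3 kcal/mol: this step lies inside that span.

For a next step of this class computed alike: add the class's median to the barrier at M06-2X/def2-TZVP and allow for 0.9 kcal/mol: so near the sum came to the barrier at ωB97M-V/def2-TZVP in eight of ten or more of these steps.

For this step too the sum came within the allowance: 17.9 kcal/mol, 0.0 kcal/mol from its barrier at ωB97M-V/def2-TZVP.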